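What happens along the path of the reaction `C[BH-:7](C)/[O+:8]=[CH:5]/c1ccc(F)cc1>>C[B:7](C)[O:8][CH2:5]c1ccc(F)cc1`, where does its transition state lie, and how high is its barrier?

H7-C5 has to form and B7-H7 has to break. In the reactant B7 carries two methyl groups and H7, and it is bound to O8. O8 is doubly bound to C5, which holds one hydrogen and the fluorophenyl ring. A fluorine stands on that ring, para to the point where C5 is attached. In the product C5 holds the former H7 beside its own hydrogen, O8 is singly bound to C5, and B7 keeps its two methyl groups and its bond to O8. The reactant bears a minus sign on B7 and a plus sign on O8; the product bears neither. H7 is the one atom that changes partner: it starts on B7 and ends on C5. The ring and the two methyl groups keep their places in the drawing. The step drawn here, read from left to right, is a hydride shift from boron to carbon in the Lewis adduct of a borane and a carbonyl compound.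

The drawings settle which atoms are joined; the path itself needs a calculation. For that path, energies are given in electronic energy at B3LYP-D3(BJ)/def2-SVP in the gas phase, unless something else is named, and a barrier is counted from the minimum at the reactant end of the path. Further, by bond order is meant the Wiberg bond order in the IAO basis, by charge the IAO charge. How far the move of H7 has gone at a given point is read from the lengths of H7-C5 and B7-H7 and from their bond orders.

Where along the stretch of changing bonds does the transition state lie? The transition state comes at 22% of the stretch of the path in which the bonds change. The atoms to look at there are H7, B7 and C5. 22% into the stretch of the path in which the bonds change, the electronic energy at B3LYP-D3(BJ)/def2-SVP in the gas phase stands at 13.0 kcal/mol above the minimum at the reactant end of the path; H7-C5 is 1.93 Å long (bond order 0.11), B7-H7 is 1.27 Å long (0.77).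

How high is the barrier of the step? The calculation finds a 13.0 kcal/mol barrier in electronic energy above the minimum at the reactant end of the path at B3LYP-D3(BJ)/def2-SVP in the gas phase. Beside this value stands a 12.2 kcal/mol barrier in electronic energy above the minimum at the reactant end of the path at ωB97M-V/def2-TZVP//B3LYP-D3(BJ)/def2-SVP in the gas phase.

How far has the bond change gone at the transition state? The two forming and breaking bonds have made 15% of their change in bond order at the transition state, on average: by that measure (under 40% early, over 60% late) it is early; where it lies on the way, in per cent of the stretch, is another measure. The path has a single stage.

Where do H7, C5 and B7 stand on the stretch beyond the transition state? 77% into the stretch of the path in which the bonds change, the electronic energy at B3LYP-D3(BJ)/def2-SVP in the gas phase stands at 11.2 kcal/mol below the minimum at the reactant end of the path; H7-C5 is 1.14 Å long (bond order 0.79), B7-H7 is 1.77 Å long (0.10). At 77% of that stretch the path is not yet at its end: the energy there lies 27.5 kcal/mol above the minimum at the product end of the path. The step has a reaction energy in electronic energy between the minima at the two ends of the path at B3LYP-D3(BJ)/def2-SVP in the gas phase that comes to -38.7 kcal/mol.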